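Question: how high is the barrier of the step below in two kinds of calculation, and what allowance does that give for a next step of its class?

In `Cc1oc[cH:2][n:6]1>>Cc1[o+]c[c-:2][nH:6]1`, the reacting atoms C2 and N6 are direct neighbours in the ring: C2 carries H2 and is also bonded to a ring carbon with a hydrogen of its own, and that carbon is bonded to the ring oxygen, while N6 is also bonded to the ring carbon that bears the methyl group. In this step a hydrogen-nitrogen bond forms and a carbon-hydrogen bond breaks; the steps of its class, steps that start from one molecule, taken from two public data sets and computed anew, all share this pattern of bonds between the same elements. For the class it counts which bonds change and which of them share an atom, nothing else in the molecule; no member has more than 9 non-hydrogen atoms.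

The reactant is a neutral oxazole, a ring of five atoms with the methyl group on the carbon between the ring oxygen and N6, and N6 bears no hydrogen in it. H2 moves from C2 to the neighbouring N6 in one step: the C2-H2 bond breaks and the N6-H2 bond forms. The product bears the former H2 on N6, C2 has no hydrogen and carries a formal negative charge, and the ring oxygen carries a formal positive charge.

The geometries come from B3LYP-D3(BJ)/def2-SVP; the barriers, electronic energies in the gas phase, count from the minimum at the reactant end of the path. 90.3 kcal/mol at M06-2X/def2-TZVP, 90.0 kcal/mol at ωB97M-V/def2-TZVP: this step's barrier moves by -0.3 kcal/mol between the two. The 223 steps of its class computed alike show -1.2 kcal/mol in the median for that change, eight of ten between -2.5 kcal/mol and 0.0 kcal/mol: this step lies inside that span. Here the allowance outweighs the class's median move, -1.2 kcal/mol; for a next step of this class computed alike, add the class's median to its barrier at M06-2X/def2-TZVP and allow 1.3 kcal/mol either way for the barrier at ωB97M-V/def2-TZVP: eight of ten or more of the counted steps lay inside. This step's own barriers, 90.3 kcal/mol at M06-2X/def2-TZVP and 90.0 kcal/mol at ωB97M-V/def2-TZVP, differ by 0.3 kcal/mol; with the median added the sum reads 89.1 kcal/mol and misses by 0.9 kcal/mol: within the allowance; here the barrier at M06-2X/def2-TZVP taken as it is lies nearer than the sum. This step is one of the 223 steps counted.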